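`CC[C:2](=[CH2:8])[CH:4]=[O:6].C1C[CH:9]=[CH:7]1>>CC[C:2]1=[CH:4][O:6][C@H:9]2CC[C@H:7]2[CH2:8]1`

`F[C:2](=[CH2:8])[CH:4]=[O:6].C1C[CH:9]=[CH:7]1>>F[C:2]1=[CH:4][O:6][C@@H:9]2CC[C@@H:7]2[CH2:8]1`

The two reactions drawn here belong to one class: read from left to right, each is a hetero-Diels-Alder reaction of a heterodiene with an alkene.

Both reactions share one partner and one set of reacting atoms. The alkene is cyclobutene, a four-membered ring whose double bond joins C7 and C9. The heterodiene is an unsaturated aldehyde: a terminal methylene carbon, C8, is double-bonded to C2, C2 is singly bonded to the aldehyde carbon C4, and C4 is double-bonded to O6. Two bonds form, C8-C7 and O6-C9, one at each end of the heterodiene. No bond breaks; C8-C2, C4-O6 and C7-C9 each drop to a single bond, and C2-C4 rises to a double bond. The one group that differs stands on C2: the ethyl member carries an ethyl group there, the fluoro member a fluorine atom. C2 is an inner carbon of the heterodiene; it takes part in neither new bond and lies directly next to C8, an atom of the new bond C8-C7. Each product holds a six-membered ring of C2, C4, O6, C9, C7 and C8, fused along C7-C9 to the remaining four-membered ring, with its group still on C2 and with stereocentres at C7 and C9.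

Either member's barrier starts from the separated molecules; the numbers compared are barriers at B3LYP-D3(BJ)/def2-SVP in the gas phase; both kinds of energy rest on the geometries computed at B3LYP-D3(BJ)/def2-SVP, and the harmonic frequencies are computed there too; two barriers that lie 1.0 kcal/mol or less apart count as too close to call; a free energy here means 298.15 K and an ideal gas at 1 atm for every molecule; the free energy, unlike the electronic energy, counts that two separate molecules give up free motion to reach one saddle point. The members are compared by their exo transition states, and the endo ones are left out. In electronic energy the calculation gives 17.0 kcal/mol for the ethyl member and 15.3 kcal/mol for the fluoro member; the fluoro member's is the lower by 1.7 kcal/mol. For the ethyl member the barrier in free energy is 31.0 kcal/mol, for the fluoro member it is 29.6 kcal/mol, a gap of 1.4 kcal/mol with the fluoro member as the lower. From electronic energy to free energy the ethyl member's barrier moves by +14.0 kcal/mol and the fluoro member's by +14.3 kcal/mol: the gap (the fluoro member's barrier less the ethyl member's) goes from -1.7 kcal/mol to -1.4 kcal/mol and so moves by 0.3 kcal/mol. For the 110 pairs counted in this class, which 138 reactions make up, a single barrier moves by a median of 14.5 kcal/mol, the gap of a pair by a median of 0.2 kcal/mol, signs left aside; eight of ten gaps stay within 0.4 kcal/mol; where the gap is called in electronic energy, in 65 pairs, the order holds in free energy in 64, turns in none and is too close to call in 1; the count takes in this pair too. When a further pair of the class is taken up, take the gap in electronic energy as the estimate of the gap in free energy, usually to within 0.4 kcal/mol; against a gap's 0.2 kcal/mol, a barrier's own median move is 14.5 kcal/mol: twice as much or more; how true the harmonic treatment is lies outside these numbers. The gap of this pair moves by 0.3 kcal/mol, which lies within the 0.4 kcal/mol that covers eight cases of ten; the pair's order holds: the fluoro member has the lower barrier in electronic energy and in free energy.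

How often such an estimate holds was counted on some computed cases of the class; for further cases it may hold less often.

With the geometries unchanged, a better level, ωB97M-V/def2-TZVP, gives electronic barriers of 23.9 kcal/mol for the ethyl member and 22.4 kcal/mol for the fluoro member.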